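Take `FC(F)[C:9]#[N+:6][S-:3].CS[CH:8]=[CH2:2]>>CS[C@@H:8]1[S:3][N:6]=[C:9](C(F)F)[CH2:2]1` and start with the bonds to be made and broken. Two new bonds form, C9-C2 and S3-C8. Nothing is cut outright, but two bonds give up order: C9-N6 drops to a double bond and C2-C8 drops to a single bond.

I read the left-hand molecule as a chain of three atoms, C9, N6 and S3 in a row, with a difluoromethyl group on C9. As drawn, C9 and N6 share a triple bond, N6 bears a plus charge and S3 a minus charge. That makes it a nitrile sulfide. The other molecule is a vinyl sulfide: a methylthio group sits on C8, and C2 is the methylene end of the double bond.

Now pair up the ends. The chain offers C9 and S3, and the double bond offers C2 and C8. The drawn product takes one of the two possible pairings, C9 with C2 and S3 with C8. Both new bonds form in the same step.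

The result is a five-membered ring that runs S3, N6, C9, C2, C8 and closes back on S3. C9 starts with two neighbours and ends with three, now holding C2 as well as N6 and the difluoromethyl group. C2 is a ring methylene between C9 and C8. C8 carries the methylthio group, one hydrogen, S3 and C2, and it is a stereocentre in the product. The link between nitrogen and sulfur stays in place, and the formal charges on N6 and S3 are gone as drawn. The sulfur of the methylthio group is a bystander, and S3 is the other sulfur, so keep the two apart. No atom leaves: every atom of both molecules reappears in the product.

How high does the saddle point between the two sides stand?

Energies are electronic, at B3LYP-D3(BJ)/def2-SVP; the barrier is counted from the complex of the two partners; each number in a solvent rests on single points at the gas-phase geometries and is set against the gas phase; 0.5 kcal/mol or less counts as about the same.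

For this step the calculation finds a barrier of 3.5 kcal/mol in the gas phase.

With the conductor-like model, acetonitrile raises the barrier by 0.6 kcal/mol; toluene raises it by 0.3 kcal/mol: the second counts as about the same as in the gas phase.

With SMD, acetonitrile raises the barrier by 0.7 kcal/mol; toluene raises it by 0.5 kcal/mol: the second counts as about the same as in the gas phase.

The conductor-like model and SMD lie within 0.5 kcal/mol of each other in the barrier, for each solvent.

By charge is meant the IAO charge.

The labelled atoms are C9, N6 and S3 of the nitrile sulfide and C2 and C8 of the vinyl sulfide: C9-C2 and S3-C8 form, C9-N6 drops to a double bond, and C2-C8 drops to a single bond.

The labelled atoms bear about as much charge, whatever its sign, at the transition state as at the reactant end of the path.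

Take 100 steps computed alike whose labelled atoms bear about as much charge, signs aside, at the transition state: acetonitrile in the conductor-like model lowers the barrier in 47 of them, leaves it about the same in 35 and raises it in 18; this step is among the 18 with the higher barrier; in SMD acetonitrile raises this step's barrier.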